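Let us start with what stands on the board: `Fc1ccc([N:8]=[N+:5]=[N-:2])cc1.FC(F)(F)OC[C:6]#[CH:7]>>Fc1ccc(-[n:8]2[n:5][n:2][cH:7][c:6]2COC(F)(F)F)cc1`. On the left is the azide `[N-:2]=[N+:5]=[N:8]c1ccc(F)cc1`, with its fluorophenyl ring on N8. Beside it is the alkyne `[CH:7]#[C:6]COC(F)(F)F`. C7 is the terminal carbon and bears a hydrogen, and C6 bears a methylene. The group we vary is bonded to that methylene, two bonds away from C6. Here it is the trifluoromethoxy group, joined through its oxygen. In the second member we swap in `[CH:7]#[C:6]CC(F)(F)F`, where the trifluoromethyl group is joined through its carbon. Everything else stays as drawn. Two bonds form, N8-C6 and N2-C7, and the product `Fc1ccc(-n2nncc2COC(F)(F)F)cc1` carries a five-membered ring with three nitrogens in a row.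

What would one expect from these drawings alone? The forecaster reasoned that both groups would withdraw electrons through the methylene. It thought the oxygen and the fluorines would make the trifluoromethoxy group the somewhat stronger of the two. A more electron-poor alkyne should interact better with the filled orbital of the azide, and it should have a somewhat lower barrier. The forecaster expected the saturated carbon to damp all of this, and it expected the two barriers to lie close together, with the trifluoromethoxy member marginally lower.

What follows is electronic energy at ωB97M-V/def2-TZVP on geometries from B3LYP-D3(BJ)/def2-SVP in the gas phase, with each barrier counted from the separated molecules, wherever nothing else is named. The blind forecast that the two barriers would come out about the same does not hold: the barrier in electronic energy above the separated molecules at ωB97M-V/def2-TZVP//B3LYP-D3(BJ)/def2-SVP in the gas phase for the trifluoromethoxy member, 17.9 kcal/mol, is lower than that for the trifluoromethyl member, 19.2 kcal/mol. As to the size of the gap, the blind forecast of 0.6 kcal/mol for the gap between the two barriers in electronic energy above the separated molecules at ωB97M-V/def2-TZVP//B3LYP-D3(BJ)/def2-SVP in the gas phase came out 0.7 kcal/mol too small. Read from one member to the other, the barrier in electronic energy above the separated molecules at ωB97M-V/def2-TZVP//B3LYP-D3(BJ)/def2-SVP in the gas phase of the trifluoromethyl member lies 1.3 kcal/mol above that of the trifluoromethoxy member.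

Now we sketch each saddle point beside the other. The methylene stands on C6. The bond to ask about now is N8-C6, and then N2-C7. Starting with the trifluoromethoxy member, N8-C6 at the transition state of the trifluoromethoxy member, 2.26 Å, is longer than N2-C7, 2.08 Å. Over on the other half of the board, N2-C7 at the transition state of the trifluoromethyl member, 2.10 Å, is shorter than N8-C6, 2.24 Å.

How far has each new bond come? Bond orders are Wiberg bond orders in the IAO basis, at B3LYP-D3(BJ)/def2-SVP. Across the pair, the two members are about the same in the N8-C6 distance, the N2-C7 distance, the share of its change in bond order that N8-C6 has made and the share of its change in bond order that N2-C7 has made, all at the transition state. As for the position on the path, the transition state is early in both members.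

And where does the step end? At the far side of the path, the reaction energy in electronic energy between the separate, relaxed molecules of the two sides at ωB97M-V/def2-TZVP//B3LYP-D3(BJ)/def2-SVP in the gas phase for the trifluoromethoxy member, -74.3 kcal/mol, is lower than that for the trifluoromethyl member, -72.1 kcal/mol.

Finally, we turn to the method that made the geometries, where the barrier in electronic energy above the separated molecules at B3LYP-D3(BJ)/def2-SVP in the gas phase for the trifluoromethoxy member, 11.4 kcal/mol, is lower than that for the trifluoromethyl member, 13.4 kcal/mol.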